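How far off was a forecast made from the structures alone for this reaction?

Let us begin with what the forecaster could see, and what not: it could see the structures and the bonds that change, and it could see no number from the calculation. So we start where it started, with the step as drawn: `O=C1CC[N+:5](=[CH2:6])[N-:8]1.C/[CH:1]=[CH:3]\[N+](=O)[O-]>>C[C@H:1]1[N:8]2C(=O)CC[N:5]2[CH2:6][C@H:3]1[N+](=O)[O-]`.

As drawn, from left to right, this step is a 1,3-dipolar cycloaddition of an azomethine imine to an alkene.

Partner A is `[CH2:6]=[N+:5]1CCC(=O)[N-:8]1`, which bears N5, C6 and N8, and partner B is `C/[CH:1]=[CH:3]\[N+](=O)[O-]`, which bears C1 and C3.

Read the drawing atom by atom. Partner A is a five-membered ring. In it, N5 carries the formal positive charge and a double bond to the methylene carbon C6, while N8 carries the formal negative charge and is bonded to the carbonyl carbon. In partner B, C1 bears the methyl group, C3 bears the nitro group, and a double bond joins them. Two bonds form, C6-C3 and N8-C1. In the same step C6-N5 drops to a single bond, and C3-C1 drops to a single bond. The drawn product holds two five-membered rings that share the nitrogen-nitrogen bond.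

Now the forecaster's reasoning. The forecaster judged that N8 was the nucleophilic end of partner A and that C1 was the electrophilic site of partner B. The forecaster expected N8-C1 to be fairly well developed at the transition state. C6-C3 was expected to stay long, since C3 should keep its developing negative charge spread into the nitro group and C6 should be only a moderate electrophile. The forecaster argued that the carbonyl would stabilise partner A and that the nitro group would activate partner B, and that both would ease the barrier, which is mistaken for the carbonyl, since stabilising a reactant tends to raise a barrier. The forecaster expected a strongly exothermic ring closure, so the transition state should sit on the early side.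

With that in mind, we can turn to the calculation and take the geometry of the saddle point as our starting place. It is an exo transition state with a single imaginary frequency of 356i cm-1, and the path runs in one stage.

Take the nitrogen-carbon bond to begin with. The optimised structure has an N8-C1 distance of 2.07 Å at the transition state. The forecast of 2.10 Å for N8-C1 proved 0.03 Å too long, which counts as a hit.

The carbon-carbon bond comes next, and the same structure has a C6-C3 distance of 2.26 Å. The forecast of 2.50 Å for C6-C3 proved 0.24 Å too long.

For comparison, the finished ring has an N8-C1 distance of 1.44 Å at the product end of the path and a C6-C3 distance of 1.54 Å.

Distances alone give only part of the story, so we also need a measure of bonding. Here by bond order is meant the Wiberg bond order in the IAO basis, by charge the IAO charge, at B3LYP-D3(BJ)/def2-SVP. The saddle point has C6-C3 with a bond order of 0.33 at the transition state and N8-C1 with a bond order of 0.39. The two bonds drawn double in the reactants stand at C6-N5 with a bond order of 1.43 and C3-C1 with a bond order of 1.39.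

Put on a scale of progress, C6-C3 stands at 33% of its change in bond order, and N8-C1 stands at 40% of its change in bond order. The two forming bonds have made 36% of their change in bond order on average. Along the path N8-C1 and C6-C3 change together, with a synchronicity of 0.91 at the transition state. Of the stretching of the two forming bonds in the imaginary mode, C6-C3 makes up 67%. Of the stretching of the two forming bonds in the imaginary mode, N8-C1 makes up 33%.

On the position of the saddle point along the path, the blind forecast that the transition state would be early holds: the saddle point is early.

Now look at what passes between the two molecules. The frontier orbitals to compare are the HOMO of partner A at -6.2 eV at B3LYP-D3(BJ)/def2-SVP and the LUMO of partner B at -2.5 eV at B3LYP-D3(BJ)/def2-SVP, and beside them stand the HOMO of partner B at -8.0 eV at B3LYP-D3(BJ)/def2-SVP and the LUMO of partner A at -1.7 eV at B3LYP-D3(BJ)/def2-SVP. The gap from the HOMO of partner A to the LUMO of partner B at B3LYP-D3(BJ)/def2-SVP, 3.7 eV, is smaller than the gap from the HOMO of partner B to the LUMO of partner A at B3LYP-D3(BJ)/def2-SVP, 6.3 eV. Turning to charge, partner A has given up 0.10 e of charge at the transition state, and partner B has taken up 0.10 e of charge at the transition state.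

That leaves the energy, which needs its convention stated plainly. Unless something else is named, barriers are counted from the complex of the two partners and given in electronic energy, in the gas phase, at ωB97M-V/def2-TZVP//B3LYP-D3(BJ)/def2-SVP. The step as a whole has a -32.0 kcal/mol reaction energy between the minima at the two ends of the path, in electronic energy at ωB97M-V/def2-TZVP//B3LYP-D3(BJ)/def2-SVP in the gas phase. The climb to the saddle point comes out as a barrier of 16.2 kcal/mol above the complex of the two partners, in electronic energy at ωB97M-V/def2-TZVP//B3LYP-D3(BJ)/def2-SVP in the gas phase. The blind forecast of 11.0 kcal/mol for the barrier in electronic energy above the complex of the two partners at ωB97M-V/def2-TZVP//B3LYP-D3(BJ)/def2-SVP in the gas phase proved 5.2 kcal/mol too low.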